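The forecaster thought of a cheletropic loss of sulfur dioxide on seeing this five-membered ring. Here is the molecule you are looking at: `O=[S:7]1(=O)[CH2:1][CH:9]=[C:6](c2ccncc2)[CH2:8]1`. Read the drawing slowly. S7 carries two oxygens and sits between C1 and C8, which are both methylene carbons. C9 and C6 share the double bond of the ring. C9 carries one hydrogen, and C6 carries the pyridyl ring, bound through the ring carbon opposite its nitrogen.

What has to change? Two bonds break, C1-S7 and C8-S7. C1-C9 rises to a double bond. C6-C8 rises to a double bond as well, and C9-C6 drops to a single bond. Sulfur leaves as `O=S=O`, and the four carbons of the old ring remain in the diene `C=CC(=C)c1ccncc1`.

Now, what would you make of that pyridyl group? The forecaster reasoned that it would conjugate with the forming diene and stabilise the developing pi system. It expected a barrier a little below that of the parent ring without the group.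

And the two bonds to sulfur? The forecaster expected both to stretch substantially and nearly symmetrically. It judged that the aryl group would introduce only a slight asymmetry. It reasoned, mistakenly, that conjugation with the aryl group would support radical-like character at C8, when that conjugation would reach a radical at C1 instead, and so it expected C8-S7 to be slightly longer than C1-S7. Both bonds should be stretched well past a single bond yet stay short of separation, so the forecaster pictured a central transition state.

You now have the whole forecast in hand, so let us turn to the calculation. Where do we begin? With the height of the climb, and for that you need the convention: barriers are counted from the reactant at its lowest located minimum; unless something else is named they are given in electronic energy, in the gas phase, at ωB97M-V/def2-TZVP//B3LYP-D3(BJ)/def2-SVP. The calculation gives a 33.7 kcal/mol barrier in electronic energy above the reactant at its lowest located minimum at ωB97M-V/def2-TZVP//B3LYP-D3(BJ)/def2-SVP in the gas phase. The blind forecast of 33.0 kcal/mol for the barrier in electronic energy above the reactant at its lowest located minimum at ωB97M-V/def2-TZVP//B3LYP-D3(BJ)/def2-SVP in the gas phase came out 0.7 kcal/mol too low, which counts as a hit. For the step as a whole, the separated products come with an 18.0 kcal/mol reaction energy in electronic energy between the separate, relaxed molecules of the two sides at ωB97M-V/def2-TZVP//B3LYP-D3(BJ)/def2-SVP in the gas phase.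

Next, the geometry, one bond at a time. Take C1-S7, where the optimised path has C1-S7 measuring 1.84 Å at the reactant end of the path and C1-S7 measuring 2.46 Å at the transition state. The forecast of 2.45 Å for C1-S7 came out 0.01 Å too short, which counts as a hit. Now look at the other bond, with C8-S7 measuring 1.84 Å at the reactant end of the path and C8-S7 measuring 2.14 Å at the transition state. The forecast of 2.55 Å for C8-S7 came out 0.41 Å too long. Set the two side by side: C1-S7 at the transition state, 2.46 Å, is longer than C8-S7, 2.14 Å. The guess that C8-S7 would be the longer bond does not hold, and the stretching is less symmetric than forecast.

How far have the bonds come at the saddle point? To answer that you need one more convention: bond orders are Wiberg bond orders in the IAO basis and charges are IAO charges, at B3LYP-D3(BJ)/def2-SVP. The two bonds to sulfur show a C1-S7 bond order of 0.28 at the transition state and a C8-S7 bond order of 0.45. Turn to the carbon skeleton, which shows a C1-C9 bond order of 1.45, a C6-C8 bond order of 1.28 and a C9-C6 bond order of 1.43.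

What about the electrons on the atoms that part company? Sulfur has a charge of 1.92 e on S7 at the reactant end of the path beside a charge of 1.53 e on S7 at the transition state. One methylene end has a charge of -0.44 e on C1 at the reactant end of the path beside a charge of -0.30 e on C1 at the transition state. The other has a charge of -0.45 e on C8 at the reactant end of the path beside a charge of -0.35 e on C8 at the transition state.

Now put the progress of the two breaking bonds into percentages. C1-S7 has made 62% of its change in bond order, and C8-S7 has made 42% of its change in bond order. C1-S7 is further along than C8-S7 at the transition state. On average the two breaking bonds stand at 52% of their change in bond order at the transition state. The calculation assigns a synchronicity of 0.81 at the transition state, and the path runs in one stage. So what does the saddle point look like as a whole? The blind forecast that the transition state would be central holds: the transition state is central.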